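A: Start with the drawing, `C#[C:5][CH:8](N)/[CH:4]=[CH:3]\[CH3:7]`. C8 carries three things: the amino group, the ethynyl group through C5, and the alkene carbon C4. The C4-C3 double bond is cis, and C3 bears the methyl carbon C7, from which H7 departs.

B: And the products?

A: `N/[CH:8]=[CH:4]/[CH:3]=[CH2:7]` and `C#[CH:5]`. C5-H7 forms, while C7-H7 breaks and C8-C5 breaks. In the drawings C7-C3 rises to a double bond, C4-C3 drops to a single bond, and C8-C4 rises to a double bond. The reacting atoms H7, C7, C3, C4, C8 and C5 make a ring of six atoms at the transition state.

B: What would someone say who had only these drawings?

A: The forecaster reasoned that the nitrogen lone pair would feed the emerging double bond at C8 and ease the cleavage. It thought that putting a hydrogen onto a triple-bonded carbon would be the harder kind of transfer, so it expected the two effects to offset each other in the barrier.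

B: And the sequence of events?

A: The forecaster argued that the light hydrogen should move easily, so it expected the new bond to hydrogen at C5 to change before the carbon-carbon bond at C8 lets go. It pictured a saddle point in the middle of the path, with the hydrogen expected to be shared between its two carbons. The forecaster concluded that the carbon-carbon cleavage would finish beyond the saddle, so the path should run in two stages.

B: Then walk the path. Conventions, please.

A: On energies, barriers are counted from the minimum at the reactant end of the path; unless something else is named they are given in electronic energy, in the gas phase, at B3LYP-D3(BJ)/def2-SVP. On bonding, the bond orders are of Wiberg's kind, in the IAO basis.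

B: Take a point on the way up and look at where H7 stands between C7 and C5, and at the link from C8 to the ethynyl group.

A: In the calculation, at 25% of the stretch of the path in which the bonds change the electronic energy at B3LYP-D3(BJ)/def2-SVP in the gas phase is 35.1 kcal/mol above the minimum at the reactant end of the path, with C5-H7 at 1.72 Å (bond order 0.13), C7-H7 at 1.13 Å (0.80), C8-C5 at 1.82 Å (0.76).

B: Where is the top?

A: The transition state comes at 44% of the stretch of the path in which the bonds change. The climb comes out as a 50.1 kcal/mol barrier in electronic energy above the minimum at the reactant end of the path at B3LYP-D3(BJ)/def2-SVP in the gas phase. On the same geometries the second method yields a 58.7 kcal/mol barrier in electronic energy above the minimum at the reactant end of the path at ωB97M-V/def2-TZVP//B3LYP-D3(BJ)/def2-SVP in the gas phase.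

B: So, the height against what was said beforehand?

A: The blind forecast of 38.0 kcal/mol for the barrier in electronic energy above the minimum at the reactant end of the path at B3LYP-D3(BJ)/def2-SVP in the gas phase lies 12.1 kcal/mol under the calculated value.

B: And the place of the saddle point?

A: As to its position, the blind forecast that the transition state would be central holds: judged by how far the bond changes have come, the transition state is central.

B: Now the product end. Look at whether acetylene has its hydrogen and what is left between C8 and C5.

A: There, at 97% of the stretch of the path in which the bonds change the electronic energy at B3LYP-D3(BJ)/def2-SVP in the gas phase is 27.8 kcal/mol above the minimum at the reactant end of the path, with C5-H7 at 1.08 Å (bond order 0.88), C7-H7 at 1.93 Å (0.05), C8-C5 at 2.46 Å (0.06).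

B: Which bond moves when?

A: Turning to the sequence: the blind forecast that C5-H7 would change before C8-C5 along the path has the numbers leaning against it: the bond orders at the point on the way up put C8-C5 ahead, though it does not lead by enough on every measure for a firm call.

B: And the shape of the whole path?

A: The forecast that the path would run in two stages does not hold: the path runs in one stage.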